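`C=C[C:9]#[N+:2][O-:8].CN(c1ccccc1)[C:4]#[N:6]`

Two bonds have to be made, C9-N6 and O8-C4, in the reaction `C=C[C:9]#[N+:2][O-:8].CN(c1ccccc1)[C:4]#[N:6]>>C=C[c:9]1[n:2][o:8][c:4](N(C)c2ccccc2)[n:6]1`. The step drawn here, read from left to right, is a 1,3-dipolar cycloaddition of a nitrile oxide to a nitrile. The left side holds two molecules. The first, `C=C[C:9]#[N+:2][O-:8]`, is a nitrile oxide: C9 bears a vinyl group and is joined by a triple bond to N2, N2 carries a formal positive charge, and O8, the terminal atom bonded to N2, carries a formal negative charge. The second, `CN([C:4]#[N:6])c1ccccc1`, is a cyanamide: C4 is joined by a triple bond to N6, and its other neighbour is an amino nitrogen that carries a methyl group and a phenyl group. N6 is a terminal nitrogen with no substituent. The right side holds one molecule, `C=C[c:9]1[n:2][o:8][c:4](N(C)c2ccccc2)[n:6]1`, an oxadiazole with no formal charges. Its ring has five atoms, in the order C9, N2, O8, C4, N6. The new bond C9-N6 joins the carbon of the nitrile oxide to the terminal nitrogen of the cyanamide, and the new bond O8-C4 joins the oxygen of the nitrile oxide to the cyano carbon. No link between two atoms is gone on the right side: C9-N2 and N6-C4, triple bonds on the left side, are ring bonds on the right side. C9 and C4 each have two neighbours on the left side and three on the right side, while N6 and O8 each have one on the left side and two on the right side. Reaction energies are differences between the separate, relaxed molecules of the two sides; both levels are run on one set of geometries, from B3LYP-D3(BJ)/def2-SVP; the comparison is of electronic energies in the gas phase. This step's reaction energy reads -56.0 kcal/mol at B3LYP/def2-SVP and -61.0 kcal/mol at B3LYP-D3(BJ)/def2-SVP: a shift of -5.0 kcal/mol. Among the 66 steps counted for this class, the same change of level shifts the reaction energy by -4.4 kcal/mol in the median, by -5.0 kcal/mol to -3.7 kcal/mol in eight of ten; this step, one of those counted, lies at the lower end of that span. On a further step of the class, take 4.4 kcal/mol off the value at B3LYP/def2-SVP, and the result estimates that step's reaction energy at B3LYP-D3(BJ)/def2-SVP; 0.7 kcal/mol is the margin, that span's farthest reach from its median; such a margin covers the move from one level to the other and says nothing of the error left at the second. On this step: -56.0 kcal/mol less 4.4 kcal/mol gives -60.4 kcal/mol; the value computed at B3LYP-D3(BJ)/def2-SVP is -61.0 kcal/mol, a gap of 0.6 kcal/mol, inside the margin.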